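The reactant `C/N=[CH:5]/[CH:9](O)[C:1](N)=[CH2:3]` carries its reacting atoms in a short chain. C9, which bears the hydroxyl group, is joined on one side to the imine carbon C5 and on the other to C1; C1 bears the amino group and is doubly bonded to the terminal methylene carbon C3. In the product `C/N=[CH:5]\[CH2:3]/[C:1](N)=[CH:9]\O` the imine carbon is attached to C3, and C9 has become the end of an enol. Read off the two drawings, the imine carbon moves across the three-carbon unit from one end to the other. C3-C5 forms. C9-C5 breaks. C1-C9 rises to a double bond, and C3-C1 drops to a single bond. The reacting atoms C5, C9, C1 and C3 form a ring of four atoms at the transition state.

How high is the barrier of such a shift, and what can be said about it before the case itself is treated? One route is to look at related reactions that have been treated already.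

What makes these reactions one class: C3-C5 forms, C9-C5 breaks, and C1-C9 and C3-C1 change their bond order; one reactant molecule; the RGD1 data set, computed anew at B3LYP-D3(BJ)/def2-SVP. Nothing else is shared by rule. The numbers of the class are counted over 55 of the reactions of this class from the RGD1 data set that we have computed anew, each with a path of our own that joins its two ends.

As to conventions, what follows is electronic energy at ωB97M-V/def2-TZVP on geometries from B3LYP-D3(BJ)/def2-SVP in the gas phase wherever nothing else is named, with each barrier counted from the minimum at the reactant end of the path. How close does an estimate of this sort come when it is tried on the collection itself? The test yields a mean absolute error of 13.1 kcal/mol for the card's own estimate of the barrier in electronic energy (the median of the other members), each member left out in turn. That figure belongs beside whatever estimate is quoted below. The anchor itself is a median barrier of the class of 66.0 kcal/mol in electronic energy above the minimum at the reactant end of the path.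

What does this imply for the present amino enol precursor? Applied to it, the class card's estimate of 65.7 kcal/mol for the barrier in electronic energy above the minimum at the reactant end of the path at ωB97M-V/def2-TZVP//B3LYP-D3(BJ)/def2-SVP in the gas phase, made without this reaction, came out 9.0 kcal/mol too low. The estimate is a statistic drawn from other molecules and is no treatment of this one. For the reaction itself, the path located between the two minima has a barrier of 74.7 kcal/mol in electronic energy above the minimum at the reactant end of the path at ωB97M-V/def2-TZVP//B3LYP-D3(BJ)/def2-SVP in the gas phase. Its two ends are separated by a reaction energy of 4.9 kcal/mol in electronic energy between the minima at the two ends of the path at ωB97M-V/def2-TZVP//B3LYP-D3(BJ)/def2-SVP in the gas phase.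

The same procedure can be asked for geometry. Where does the migrating carbon C5 stand between its old partner and its new one at the saddle point? For the bond to C3 the collection shows a median C3-C5 length of 1.96 Å at the transition states of the class and a 10th-percentile C3-C5 length of 1.73 Å. For the bond to C9 it shows a median C9-C5 length of 1.94 Å, with a 10th-percentile C9-C5 length of 1.76 Å and a 90th-percentile C9-C5 length of 2.33 Å. Turning to the present case, the class card's estimate of 1.95 Å for C3-C5 at the transition state, made without this reaction, came out 0.13 Å too short. Likewise, the class card's estimate of 1.94 Å for C9-C5 at the transition state, made without this reaction, came out 0.13 Å too short. On the position along the path, the saddle point is central. In the optimised saddle-point structure of this reaction, C3-C5 at the transition state, 2.08 Å, and C9-C5, 2.07 Å, are about the same.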